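In `C[c:1]1[n:7][n:9][cH:2][n:11][n:10]1.CC(C)[C:8](C)=[CH2:6]>>CC(C)[C@@:8]1(C)[C@@:1]2(C)[N:7]=[N:9][C@H:2]([N:11]=[N:10]2)[CH2:6]1`, a methyl group sits on C1 of the azine `C[c:1]1[n:7][n:9][cH:2][n:11][n:10]1` and a hydrogen on C2, the ring carbon across from it; the six-membered ring runs C1, N7, N9, C2, N11, N10. The step drawn here, read from left to right, is a Diels-Alder reaction of an azine with an alkene. The alkene `[CH2:6]=[C:8](C)C(C)C` has a methylene end at C6, and its other double-bond carbon, C8, bears a methyl group and an isopropyl group. The product `CC(C)[C@:8]1(C)[CH2:6][C@H:2]2[N:11]=[N:10][C@:1]1(C)[N:7]=[N:9]2` is one bicyclic molecule with C1 and C2 as bridgeheads, joined by three bridges of two atoms each: N7 and N9, N10 and N11, C8 and C6. The new bond C1-C8 links the methyl-bearing carbon of the azine to the alkene carbon with the methyl and isopropyl groups, and the new bond C2-C6 links the azine carbon bearing hydrogen to the methylene end. C8-C6 drops to a single bond. N7-N9 and N10-N11 each rise to a double bond, and C1-N7, C1-N10, N9-C2 and N11-C2 each drop to a single bond. Only the level of the energy changes: the geometries are those of B3LYP-D3(BJ)/def2-SVP; reaction energies are differences between the separate, relaxed molecules of the two sides; the comparison is of electronic energies in the gas phase. This step's reaction energy is -4.8 kcal/mol at B3LYP/def2-SVP and -17.8 kcal/mol at B3LYP-D3(BJ)/def2-SVP; the shift is -13.0 kcal/mol. Within the class, over 586 counted steps, the shift has a median of -10.4 kcal/mol, eight of ten from -12.3 kcal/mol to -8.6 kcal/mol; among those counted, this step lies under that span. With a further step of this class in hand, the class's rule gives its reaction energy at B3LYP-D3(BJ)/def2-SVP as the one at B3LYP/def2-SVP less 10.4 kcal/mol; the margin is 1.9 kcal/mol, that span's farthest reach from its median; the margin is on the shift between the two levels alone, not on how accurate either level is. This step by the rule: -4.8 kcal/mol less 10.4 kcal/mol comes to -15.2 kcal/mol; the value computed at B3LYP-D3(BJ)/def2-SVP is -17.8 kcal/mol, 2.6 kcal/mol away, outside the margin.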